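`C[C:7](C)=[N:4][C@H:9](N)[O:1]O`

Two methyl groups sit on C7, while an amino group, a hydroperoxy group and one hydrogen sit on C9, and N4 stands between these two carbons: `C[C:7](C)=[N:4][C@H:9](N)[O:1]O>>C[C:7](C)(/[N:4]=[CH:9]\N)[O:1]O`. The steps of one class all share one pattern of changing bonds between the same elements; in this step a carbon-oxygen bond forms, a carbon-oxygen bond breaks, a carbon-nitrogen single bond becomes a double bond and a carbon-nitrogen double bond becomes a single bond; the members are steps that start from one molecule, taken from a public data set and computed anew. For the class it counts which bonds change and which of them share an atom, nothing else in the molecule; no member has more than 9 non-hydrogen atoms. The reactant is an open-chain imine: C7 is joined to N4 by a double bond, and N4 is joined to C9 by a single bond. N4 carries no hydrogen, only these two carbons. C9 is a stereocentre as drawn. O1 is the oxygen of the hydroperoxy group that stands on C9, and the outer oxygen of that group carries the hydrogen. The bond C7-O1 forms, and C9-O1 breaks. C7-N4 drops to a single bond, and C9-N4 rises to a double bond. At the saddle point the reacting atoms C7, N4, C9 and O1 form a ring of four atoms. The product is an open-chain amidine. C7 is now a saturated carbon bearing the two methyl groups, N4 and the hydroperoxy group. C9 is no longer a stereocentre: it bears one hydrogen and the amino group, and its new double bond to N4 is drawn with C7 and the amino group cis. Both barriers count from the minimum at the reactant end of the path, at B3LYP-D3(BJ)/def2-SVP, with geometries and harmonic frequencies of that level, as an ideal gas at 298.15 K and 1 atm; in this class one molecule passes through the saddle point. Zero-point energy, thermal enthalpy and entropy all change on the way up; the first two changes, and minus the temperature times the third, make the electronic barrier a free energy of activation. A correction of -1.3 kcal/mol leads from this step's barrier of 40.5 kcal/mol in electronic energy to 39.2 kcal/mol in free energy. The class is counted over 66 steps: their median correction is -1.5 kcal/mol, and four in five of them fall between -2.9 kcal/mol and -0.5 kcal/mol; the step told here lies inside that range. A margin of 1.4 kcal/mol around the electronic barrier less 1.5 kcal/mol took in at least four in five of these steps: keep it for a further step. 40.5 kcal/mol less 1.5 kcal/mol leaves 39.0 kcal/mol; computed: 39.2 kcal/mol; the gap, 0.2 kcal/mol, lies inside the margin.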